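`C=[C:9]([O:8]O)[C:7](=C)[C:6](C)=O`

A: The reactant carries an acetyl group on C7 and a hydroperoxide group on C9. C7 and C9 are joined by a single bond, and each of them also bears a methylene end through a double bond. O8 is the hydroperoxide oxygen bonded to C9, and C6 is the carbonyl carbon of the acetyl group.

B: Write the step down.

A: `C=[C:9]([O:8]O)[C:7](=C)[C:6](C)=O>>C[C:6](=O)[O:8]O.C=[C:9]=[C:7]=C`

B: Read the bonds off for me.

A: C6-O8 forms. C6-C7 breaks and C9-O8 breaks, so two bonds break and one forms. C9-C7 rises to a double bond. The two methylene ends stay double-bonded on both sides of the arrow. At the transition state the reacting atoms C6, C7, C9 and O8 form a ring of four atoms.

B: So C7 parts with the acetyl group, and C9 parts with both hydroperoxide oxygens?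

A: Yes. The acetyl group and those two oxygens leave as a peracid, and the four carbons remain as a chain of cumulated double bonds.

B: What would one expect from the structures alone, for the height of the barrier?

A: The forecaster reasoned that a four-center arrangement would be costly, because the orbitals that must overlap would point in awkward directions. It expected a carbanion-like C7 to leave poorly and a high-energy cumulene to add to the cost.

B: And the position of the transition state?

A: The forecaster judged that the cumulene side would be high in energy, so the transition state should sit late.

B: The sequence of events?

A: The forecaster argued that O8 would close on the electrophilic carbon C6 as the natural opening motion. It thought that C6-C7 would then weaken as the acetyl group slid from carbon to oxygen. Cleavage of C9-O8 was expected to come at the end, since that motion would release the cumulene. The forecaster concluded that C6-C7 would break before C9-O8. The path should show two stages through a single saddle, acyl transfer and then expulsion of the cumulene.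

B: Then on to the calculation. On what terms do we read it?

A: What follows is electronic energy at B3LYP-D3(BJ)/def2-SVP in the gas phase wherever nothing else is named, with each barrier counted from the minimum at the reactant end of the path. By bond order is meant the Wiberg bond order in the IAO basis, by charge the IAO charge.

B: Three distances carry the story: the new contact C6-O8 and the two bonds that have to go. Where do they stand on the climb?

A: At 26% of the stretch of the path in which the bonds change the electronic energy at B3LYP-D3(BJ)/def2-SVP in the gas phase is 20.2 kcal/mol above the minimum at the reactant end of the path, with C6-O8 at 2.14 Å (bond order 0.12), C6-C7 at 1.52 Å (0.93), C9-O8 at 1.43 Å (0.94).

B: Now the saddle point. Where on that stretch does it lie?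

A: The transition state lies at 72% of the stretch of the path in which the bonds change. The blind forecast that the transition state would be late holds: judged by how far the bond changes have come, the transition state is late.

B: How high is it?

A: The calculation gives a barrier of 76.1 kcal/mol in electronic energy above the minimum at the reactant end of the path at B3LYP-D3(BJ)/def2-SVP in the gas phase. Beside it stands a barrier of 78.7 kcal/mol in electronic energy above the minimum at the reactant end of the path at ωB97M-V/def2-TZVP//B3LYP-D3(BJ)/def2-SVP in the gas phase. The blind forecast of 52.0 kcal/mol for the barrier in electronic energy above the minimum at the reactant end of the path at B3LYP-D3(BJ)/def2-SVP in the gas phase came out 24.1 kcal/mol too low.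

B: Now the two bonds that break. Where does each reach the midpoint of its change?

A: C9-O8 reaches half of its change at 58% of the stretch of the path in which the bonds change, and C6-C7 reaches half of its change at 77% of that stretch. Turning to the sequence: the blind forecast that C6-C7 would change before C9-O8 along the path does not hold: along the path C6-C7 lags behind C9-O8.

B: And the number of stages along the path?

A: The forecast that the path would run in two stages does not hold: the path runs in one stage.

B: What do the atoms of the ring look like at the saddle point itself?

A: At 72% of the stretch of the path in which the bonds change the electronic energy at B3LYP-D3(BJ)/def2-SVP in the gas phase is 76.1 kcal/mol above the minimum at the reactant end of the path, with C6-O8 at 1.57 Å (bond order 0.69), C6-C7 at 1.71 Å (0.63), C9-O8 at 2.20 Å (0.20).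

B: And what remains on the way to the far end of the path?

A: The point at 72% of that stretch is not the path's end: its energy stands 51.4 kcal/mol above the minimum at the product end of the path. The whole step carries a reaction energy in electronic energy between the minima at the two ends of the path at B3LYP-D3(BJ)/def2-SVP in the gas phase that comes to 24.7 kcal/mol.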